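`c1ccc([C:2]#[N+:6][CH2-:5])cc1.CS[C:3]#[CH:8]>>CS[C:3]1=[CH:8][CH2:5][N:6]=[C:2]1c1ccccc1`

`c1ccc([C:2]#[N+:6][CH2-:5])cc1.CC[C:3]#[CH:8]>>CC[C:3]1=[CH:8][CH2:5][N:6]=[C:2]1c1ccccc1`

The pair shown is made of two reactions of a single class: each time, from left to right as drawn, a 1,3-dipolar cycloaddition of a nitrile ylide to an alkyne.

The methylthio member and the ethyl member share one left-hand molecule, the nitrile ylide `[CH2-:5][N+:6]#[C:2]c1ccccc1`: a phenyl group on C2, a triple bond from C2 to N6, and a methylene end, C5, bound to N6, with a formal positive charge on N6 and a formal negative charge on C5. Beside it stands a terminal alkyne, with C3 triply bonded to C8 and a hydrogen on C8. The right-hand side of each reaction is one neutral molecule with a five-membered ring. That ring consists of C2, C3, C8, C5 and N6. Two bonds form in both reactions: C2-C3 and C5-C8. The triple bond C3-C8 is drawn as a double bond on the right-hand side, and so is the carbon-nitrogen triple bond of the ylide; the two formal charges are gone. No pair of atoms bonded on the left-hand side is parted on the right-hand side. The one group that is changed is the substituent on C3: a methylthio group, bound through sulfur, in the methylthio member, and an ethyl group, bound through its methylene carbon, in the ethyl member. On the left-hand side it sits on the alkyne carbon C3, an atom whose bonds change; on the right-hand side it sits on that same atom, now a ring carbon bonded to C2 and doubly bonded to C8.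

Right-hand side less left-hand side, taken between the separate, relaxed molecules of the two sides: that is either member's reaction energy; the four reaction energies are electronic energies, computed at B3LYP-D3(BJ)/def2-SVP; lower means more negative or less positive, and a lower member is named only where the two differ by more than 1.0 kcal/mol; in the solvent model no structure is relaxed again: reactants and products stand as optimised in the gas phase.

In the gas phase, -94.1 kcal/mol is computed as the reaction energy of the methylthio member, -90.7 kcal/mol as that of the ethyl member; the methylthio member's reaction energy is the lower of the two, by 3.4 kcal/mol.

The methylthio member's reaction energy in a conductor-like polarizable continuum model of toluene amounts to -93.5 kcal/mol, the ethyl member's to -90.1 kcal/mol; the methylthio member's reaction energy is the lower of the two, by 3.4 kcal/mol.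

Run the ethyl member's reaction forwards and the methylthio member's backwards, on paper: the energy of that exchange is the ethyl member's reaction energy less the methylthio member's.

From the gas phase to the conductor-like model of toluene, +0.6 kcal/mol is the shift of the methylthio member's reaction energy and +0.6 kcal/mol that of the ethyl member's: the difference stays at +3.4 kcal/mol, the same to the tenth.

For 330 counted pairs from 305 reactions of the class, the median sizes are 0.6 kcal/mol for the shift of a reaction energy and 0.2 kcal/mol for the change of a difference; in eight pairs out of ten the change stays at 0.3 kcal/mol or less; 193 pairs can be ranked in the gas phase, and in the conductor-like model of toluene the ranking is unchanged in 183, reversed in none and lost, as too close, in 10; the pairs counted for the class include this pair.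

If a pair is a new one of this class, estimate the difference in the conductor-like model of toluene by the one in the gas phase; eight times out of ten the two lie within 0.3 kcal/mol; the ranking is kept in 183 of 193 ranked pairs; one reaction energy alone shifts by 0.6 kcal/mol in the median, at least double the 0.2 kcal/mol of a difference; the counts compare one setting with the other and give no verdict on the continuum model.

In this pair the difference is the same to the tenth at both settings, within the rule's 0.3 kcal/mol; and the methylthio member keeps the lower reaction energy from the gas phase to the conductor-like model of toluene.

How often such an estimate holds was counted on some computed cases of the class; for further cases it may hold less often.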